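`CCC[CH2:4][C:5](=O)[N:2]=[N+:7]=[N-:3]`

Two bonds have to be broken and one made. C4-C5, which ties the methylene end of the butyl chain to the carbonyl carbon, breaks; N2-N7, which ties the inner nitrogen of the azide group to its neighbour, breaks as well; and C4-N2 forms as the new bond. The step is written `CCC[CH2:4][C:5](=O)[N:2]=[N+:7]=[N-:3]>>CCC[CH2:4][N:2]=[C:5]=O.[N:7]#[N:3]`. In the reactant `CCC[CH2:4][C:5](=O)[N:2]=[N+:7]=[N-:3]`, C5 carries the carbonyl oxygen, C4 and N2, while N2, N7 and N3 make up the azide chain, with a formal positive charge on N7 and a formal negative charge on N3. Two further bonds change in order: C5-N2 rises to a double bond, and N7-N3 rises to a triple bond. The products are `CCC[CH2:4][N:2]=[C:5]=O`, in which C4 is bonded to N2 and N2 to C5, and `[N:7]#[N:3]`, made up of N7 and N3. C4 thus moves from C5 to N2, and the three carbons beyond C4 appear unchanged on both sides of the arrow, as does the double bond from C5 to oxygen.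

Several matters are open. How high is the barrier? Where along the path does the transition state lie? Which of the bonds named above has come furthest at that point? And do the bonds change together, or one after the other?

The height comes first, and two conventions belong in front of it. The level is B3LYP-D3(BJ)/def2-SVP in the gas phase and the energies are given in electronic energy, unless something else is named; a barrier is counted from the minimum at the reactant end of the path. Bond orders are Wiberg bond orders in the IAO basis. The calculation finds a barrier in electronic energy above the minimum at the reactant end of the path at B3LYP-D3(BJ)/def2-SVP in the gas phase that comes to 36.1 kcal/mol. Beside it stands a barrier in electronic energy above the minimum at the reactant end of the path at ωB97M-V/def2-TZVP//B3LYP-D3(BJ)/def2-SVP in the gas phase that comes to 27.5 kcal/mol.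

The place of the saddle point is the next matter. The transition state comes at 25% of the stretch of the path in which the bonds change, and judged by how far the bond changes have come, the transition state is early. What, then, is the state of the bonds at that saddle point? At the transition state, C4-C5 is less advanced than N2-N7, and N2-N7 is further along than C4-N2 at the transition state.

The view now widens from the saddle point to the whole path, and with it to the question of sequence. Along the path the bonds change in one stage. Within that stage, along the path N2-N7 changes before C4-N2, and along the path C4-C5 lags behind N2-N7. Each bond has its own mark on the stretch: N2-N7 reaches half of its change at 17% of the stretch of the path in which the bonds change; C4-C5 reaches half of its change at 46% of that stretch; C4-N2 reaches half of its change at 52% of that stretch.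

Beyond the transition state, the atom to look at is C4, with its two partners C5 and N2, and beside them the contact between N2 and N7. 49% into the stretch of the path in which the bonds change, the electronic energy at B3LYP-D3(BJ)/def2-SVP in the gas phase stands at 23.2 kcal/mol above the minimum at the reactant end of the path; C4-N2 is 1.96 Å long (bond order 0.46), C4-C5 is 1.75 Å long (0.45), N2-N7 is 2.18 Å long (0.08).

The path then runs on toward the product end of the stretch, and the same three bonds are the ones to read there. 97% into that stretch the energy stands at -24.3 kcal/mol; C4-N2 is 1.51 Å long (bond order 0.89), C4-C5 is 2.11 Å long (0.06), N2-N7 is 2.72 Å long (0.01).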